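We start at the reactant end of the path, with both molecules on the board as drawn: `c1ccc([C:2]#[N+:3][CH2-:6])cc1.CS[C:4]#[CH:1]>>CS[C:4]1=[CH:1][CH2:6][N:3]=[C:2]1c1ccccc1`. Let us read the left side slowly. One partner is a chain of three heavy atoms, C2, N3 and C6. C2 carries the phenyl ring, N3 carries a formal positive charge, and C6 is a methylene end with a formal negative charge. The other partner is an alkyne: C4 carries the methylthio group, and C1 carries one hydrogen.

The step drawn here, read from left to right, is a 1,3-dipolar cycloaddition of a nitrile ylide to an alkyne.

Now we read the right side. We find a ring of five atoms, made of C4, C1, C6, N3 and C2, and no formal charge remains in the drawing. Two bonds form, C2-C4 and C6-C1. The carbon with the phenyl ring therefore ends up as the ring neighbour of the carbon with the methylthio group, and the methylene carbon ends up next to the carbon with the hydrogen. C4-C1 and C2-N3 are each drawn triple on the left and double on the right. Nothing changes in the drawing of the phenyl ring or of the methyl group on sulfur.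

We need two conventions on the board now. Here is the first: what follows is electronic energy at B3LYP-D3(BJ)/def2-SVP in the gas phase, with each barrier counted from the complex of the two partners, wherever nothing else is named. For the bonds, the charges are IAO charges and the bond orders are of Wiberg's kind, in the IAO basis.

Along the path, the atoms to watch are C2 and C4 on one side of the board, and C6 and C1 on the other. Once 2% of the stretch of the path in which the bonds change lies behind, the electronic energy at B3LYP-D3(BJ)/def2-SVP in the gas phase has come to 3.4 kcal/mol above the complex of the two partners; C2-C4 measures 2.72 Å (bond order 0.06), C6-C1 measures 2.76 Å (0.07).

Where does the transition state lie? The transition state is reached at 25% of the stretch of the path in which the bonds change.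

How high does that saddle point stand? We get a barrier of 6.0 kcal/mol in electronic energy above the complex of the two partners at B3LYP-D3(BJ)/def2-SVP in the gas phase. Beside it stands a barrier of 7.3 kcal/mol in electronic energy above the complex of the two partners at ωB97M-V/def2-TZVP//B3LYP-D3(BJ)/def2-SVP in the gas phase.

Is this transition state early or late? Early or late is judged here by the bond orders: on average the two forming bonds have come 18% of their way at the transition state (early under 40%, late over 60%), which makes it early; the place on the way, in per cent of the stretch, is a second measure.

We note the shape of the profile as well: the path runs in one stage.

Now we return to our two pairs of atoms, C2 with C4 and C6 with C1. Once 48% of the stretch of the path in which the bonds change lies behind, the electronic energy at B3LYP-D3(BJ)/def2-SVP in the gas phase has come to 4.3 kcal/mol below the complex of the two partners; C2-C4 measures 2.32 Å (bond order 0.45), C6-C1 measures 2.04 Å (0.61).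

The path goes on beyond the point at 48% of that stretch: the energy there is still 85.3 kcal/mol above the minimum at the product end of the path. Across the whole path we have a -89.6 kcal/mol reaction energy in electronic energy between the minima at the two ends of the path at B3LYP-D3(BJ)/def2-SVP in the gas phase.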